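Both reactions share the partner `CSO` and the same set of bond changes, drawn for one member as `Fc1ccccc1C[C:9]#[CH:3].C[S:4][OH:5]>>C[S@:4](/[CH:3]=[CH:9]/Cc1ccccc1F)=[O:5]`. In each, the terminal alkyne takes up H5 at C9 and S4 at C3. Thus C9-H5 forms, C3-S4 forms and O5-H5 breaks, all in one step. C9-C3 is drawn triple in the alkyne and double in the product, where S4 and O5 remain bonded, their bond now drawn double rather than single.

The one change lies in the alkyne: `[CH:3]#[C:9]Cc1ccccc1F` carries a 2-fluorophenyl group, and `[CH:3]#[C:9]CCOC(C)=O` carries an acetoxymethyl group. Each group hangs on a methylene carbon bonded to C9. That methylene carbon stands next to an atom that gains a bond, and the varied group itself stands one atom beyond it. Two questions are open. How high is the barrier in each member? And what does each transition state look like at its reacting atoms?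

For the energies that come next, unless the sentence names something else, read every energy as electronic energy at ωB97M-V/def2-TZVP on geometries from B3LYP-D3(BJ)/def2-SVP in the gas phase and every barrier as measured from the complex of the two partners. In the calculation, from the 2-fluorophenyl member to the acetoxymethyl member the barrier in electronic energy above the complex of the two partners at ωB97M-V/def2-TZVP//B3LYP-D3(BJ)/def2-SVP in the gas phase goes down by 1.9 kcal/mol, from 23.1 kcal/mol to 21.2 kcal/mol.

The transition states are compared next, and by bond order is meant the Wiberg bond order in the IAO basis, at B3LYP-D3(BJ)/def2-SVP. The varied group is attached closest to C9. The bond to examine is therefore C9-H5, along with O5-H5, the bond that gives up the same hydrogen. How do these two compare within each member? At the transition state of the 2-fluorophenyl member, O5-H5 and C9-H5 are about equally far along, and O5-H5 and C9-H5 are about equally far along at the transition state of the acetoxymethyl member. The remaining new bond, C3-S4, stands at the other alkyne carbon. What do the distances and the bond-order shares of all three bonds show across the pair? The two members are about the same in the C9-H5 distance, the C3-S4 distance, the O5-H5 distance, the share of its change in bond order that C9-H5 has made, the share of its change in bond order that C3-S4 has made and the share of its change in bond order that O5-H5 has made, all at the transition state.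

Where do the transition states lie along the path? The transition state is early in both members. And where does the step end? The reaction energy in electronic energy between the minima at the two ends of the path at ωB97M-V/def2-TZVP//B3LYP-D3(BJ)/def2-SVP in the gas phase for the 2-fluorophenyl member, -24.0 kcal/mol, and that for the acetoxymethyl member, -24.5 kcal/mol, are about the same.

One more pair of numbers sets the barriers side by side again. For the first of the pair, the calculation gives a barrier of 20.6 kcal/mol in electronic energy above the complex of the two partners at B3LYP-D3(BJ)/def2-SVP in the gas phase for the 2-fluorophenyl member. Beside it stands a barrier of 17.7 kcal/mol in electronic energy above the complex of the two partners at B3LYP-D3(BJ)/def2-SVP in the gas phase for the acetoxymethyl member.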